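Four bonds change in `COc1ccc([C@:9]2(C)[CH:1]=[CH:5][O:8]2)cc1>>COc1ccc(/[C:9](C)=[CH:1]/[CH:5]=[O:8])cc1`: O8-C9, O8-C5, C1-C9 and C5-C1. As drawn, from left to right, this step is a four-electron ring opening of a 2H-oxete. The reactant holds a four-membered ring of three carbons and one oxygen. O8 is bonded to C5 and to C9, and C5 and C1 share the one double bond of the ring, which leaves C9 as the saturated ring atom. C1 and C5 each carry one hydrogen. C9 carries four different groups: the ring oxygen O8, the ring carbon C1, a methyl group and an aryl ring with a methoxy group para to the point of attachment. C9 is a stereocentre, and the reactant is drawn as one enantiomer. O8-C9 is the one bond that breaks, and this opens the ring. C1-C9 rises to a double bond, C5-C1 drops to a single bond and O8-C5 rises to a double bond. No new pair of atoms becomes bonded: O8, C5, C1 and C9 remain linked as a chain through the three remaining ring bonds. The product is open-chain, and two features are new in it. One is an aldehyde group, in which C5 bears its hydrogen and is doubly bonded to O8. The other is the C1-C9 double bond, drawn with the E configuration, with the aryl ring and C5 on opposite sides. C9 now bears three groups and is no longer a stereocentre. Both barriers count from the reactant at its lowest located minimum, at B3LYP-D3(BJ)/def2-SVP in the gas phase, with geometries and harmonic frequencies of that level; in this class one molecule passes through the saddle point. Vibrations keep half a quantum each even at absolute zero: the zero-point energy; its change on the way to the saddle point goes into the barrier. 16.8 kcal/mol in electronic energy, 15.7 kcal/mol with zero-point energy: a correction of -1.1 kcal/mol. 212 reactions of the class are counted: their median correction is -1.8 kcal/mol, and four of five run from -2.0 kcal/mol to -1.3 kcal/mol. What to try on a further reaction of the class: take off 1.8 kcal/mol, allow a margin of 0.5 kcal/mol; at least four cases in five stayed inside that. 16.8 kcal/mol less 1.8 kcal/mol leaves 15.0 kcal/mol; computed: 15.7 kcal/mol; the gap, 0.7 kcal/mol, lies outside the margin.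

How often such an estimate holds was counted on some computed cases of the class; for further cases it may hold less often.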